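Given `[H]/N=[C:5](\N)[O:2]/[C:9](O)=[N:6]/C>>[H]/N=[C:5](\N)[N:6](C)[C:9](O)=[O:2]`, with C5-N6 to be made and C5-O2 to be broken, how high is the barrier of this step, and what does it say for a next step of the same class?

The class of this step gathers steps that start from one molecule, drawn from two public data sets and recomputed alike, in each of which, as here, a carbon-nitrogen bond forms, a carbon-oxygen bond breaks, a carbon-oxygen single bond becomes a double bond and a carbon-nitrogen double bond becomes a single bond. In the steps of one class the same bonds change and the same ones share an atom; the members have at most 9 non-hydrogen atoms.

The reactant is an open chain in which O2 bridges C5 and C9. C5 carries an imino group and an amino group, and its double bond runs to the imino nitrogen. C9 carries a hydroxyl group and is double-bonded to N6, and N6 bears a methyl group. N6 and C5 are linked through C9 and O2, and at the saddle point the reacting atoms C5, O2, C9 and N6 form a ring of four atoms. In the same step C5-N6 forms and C5-O2 breaks, while C9-O2 rises to a double bond and C9-N6 drops to a single bond. In the product N6 is the bridge: it joins C5 and C9 and bears the methyl group, C5 bears the imino and amino groups, and C9 bears the hydroxyl group and O2 as a terminal, double-bonded oxygen.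

On geometries from B3LYP-D3(BJ)/def2-SVP throughout: electronic energies in the gas phase, with barriers from the minimum at the reactant end of the path. This step's barrier is 37.8 kcal/mol at B3LYP/def2-SVP and 37.2 kcal/mol at B3LYP-D3(BJ)/def2-SVP: it moves by -0.6 kcal/mol. Over 50 steps of the class, computed alike, that change has a median of -0.5 kcal/mol; its middle eight tenths run from -1.0 kcal/mol to -0.1 kcal/mol: this step lies inside that span. In the median the class hardly moves, by -0.5 kcal/mol: what matters is the allowance; what carries over to a next step computed alike is the barrier at B3LYP/def2-SVP plus the class's median, with an allowance of 0.5 kcal/mol, as an estimate of the barrier at B3LYP-D3(BJ)/def2-SVP: in the class itself that held for eight of ten or more of the steps. Left as it stands, this step's 37.8 kcal/mol at B3LYP/def2-SVP lies 0.6 kcal/mol from its barrier at B3LYP-D3(BJ)/def2-SVP; the sum with the median, 37.3 kcal/mol, is 0.1 kcal/mol off, within the allowance. The 50 steps counted include this step.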